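`O=[C:6]=[CH:4]Cl.FC(F)[CH:3]=[O:9]>>O=[C:6]1[C@H:4](Cl)[C@@H:3](C(F)F)[O:9]1`

`O=[C:6]=[CH:4]Cl.FC(F)(F)c1cccc([CH:3]=[O:9])c1>>O=[C:6]1[C@H:4](Cl)[C@@H:3](c2cccc(C(F)(F)F)c2)[O:9]1`

Each of the two reactions drawn here, read from left to right, is a [2+2] cycloaddition of a ketene with a carbonyl compound to a beta-lactone.

Single change between the two structures: the group on C3. In the difluoromethyl member, C3 carries a difluoromethyl group. In the 3-(trifluoromethyl)phenyl member, C3 carries a benzene ring with a trifluoromethyl group at the meta position.

The rest is shared. The ketene in both is chloroketene: C6 carries the oxygen and is double-bonded to C4, and C4 carries one chlorine and one hydrogen. The partner in each member is an aldehyde: C3 is its carbonyl carbon, double-bonded to O9 and carrying one hydrogen plus the varied group.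

Bond changes, told once for both members: C4-C3 forms and C6-O9 forms, and no bond breaks as drawn. C4-C6 drops to a single bond, and C3-O9 drops to a single bond.

Position of the change: the varied group is attached directly to C3, an atom that gains a bond in C4-C3. In the 3-(trifluoromethyl)phenyl member, the trifluoromethyl group itself stands out on the ring, off the atoms that react.

Each product is a beta-lactone. Going round its ring: C6, C4, C3, O9, then back to C6. The ring has four members, three carbons and one oxygen. C6 keeps its carbonyl oxygen, C4 bears the chlorine, C3 bears the varied group, and both C3 and C4 are drawn as stereocentres.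

The two barriers have one kind of zero: the separated molecules; one set of geometries, from B3LYP-D3(BJ)/def2-SVP, serves both levels; the barriers are told in electronic energy, in the gas phase; no lower barrier is named where the two lie within 1.0 kcal/mol.

The difluoromethyl member comes to a barrier of 16.8 kcal/mol at B3LYP/def2-SVP, the 3-(trifluoromethyl)phenyl member to one of 14.2 kcal/mol; between the two lies a gap of 2.6 kcal/mol, the 3-(trifluoromethyl)phenyl member being the lower.

At B3LYP-D3(BJ)/def2-SVP the calculation gives 11.9 kcal/mol for the difluoromethyl member and 9.8 kcal/mol for the 3-(trifluoromethyl)phenyl member; between the two lies a gap of 2.1 kcal/mol, the 3-(trifluoromethyl)phenyl member being the lower.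

The difluoromethyl member's barrier moves by -4.9 kcal/mol from B3LYP/def2-SVP to B3LYP-D3(BJ)/def2-SVP, the 3-(trifluoromethyl)phenyl member's by -4.4 kcal/mol; the 3-(trifluoromethyl)phenyl member's barrier less the difluoromethyl member's makes a gap of -2.6 kcal/mol before the change and of -2.1 kcal/mol after, a move of 0.5 kcal/mol.

With 461 pairs of 357 reactions of this class counted, the sizes of the moves have these medians: 5.6 kcal/mol for a barrier, 0.7 kcal/mol for a gap; for eight of ten gaps the move is 1.4 kcal/mol or less; of the 356 pairs whose gap is called at B3LYP/def2-SVP, the order is kept at B3LYP-D3(BJ)/def2-SVP by 318, turned round by 1 and too close to call for 37; the count holds this pair too.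

If a further pair of this class is in question, what the gap is at B3LYP/def2-SVP serves as the estimate at B3LYP-D3(BJ)/def2-SVP, and 1.4 kcal/mol is what eight of ten keep within; a single barrier is another matter: its median move, 5.6 kcal/mol, is at least twice the gap's, 0.7 kcal/mol; these numbers are on the change of level alone, not on how true either level is.

This pair's own move of the gap, 0.5 kcal/mol, lies within the 1.4 kcal/mol of eight in ten; and the order stands: the lower barrier is the 3-(trifluoromethyl)phenyl member's at B3LYP/def2-SVP and at B3LYP-D3(BJ)/def2-SVP.

How often such an estimate holds was counted on some computed cases of the class; for further cases it may hold less often.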